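`C[C:1]1=[CH:9][C@@H:4](C2OCCO2)[O:8]1`

Start with what hangs on the reacting atoms. C1 carries a methyl group, C9 carries one hydrogen, and C4 carries one hydrogen plus a cyclic acetal group, attached through the acetal carbon. O8 has no substituent of its own: it bridges C1 and C4. The whole reactant is `CC1=C[C@@H](C2OCCO2)O1`, with labels `C[C:1]1=[CH:9][C@@H:4](C2OCCO2)[O:8]1`. Its core is a four-membered ring of three carbons and one oxygen, with one carbon-carbon double bond inside the ring. The acetal group is a separate five-membered ring of three carbons and two oxygens, and both oxygens are bound to the carbon that links this ring to the core. In the core, C1 and C9 are the two alkene carbons, and C4 is the stereocentre as drawn.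

The reaction as drawn, with labels: `C[C:1]1=[CH:9][C@@H:4](C2OCCO2)[O:8]1>>C[C:1](/[CH:9]=[CH:4]/C1OCCO1)=[O:8]`. At the reacting atoms, O8-C4 breaks, O8-C1 rises to a double bond, C9-C4 rises to a double bond, and C1-C9 drops to a single bond. No atom enters or leaves, so reactant and product are isomers.

The product is `C[C:1](=[O:8])/[CH:9]=[CH:4]/C1OCCO1`, and the four-membered ring is gone from it. Read along the open chain: the methyl group, then C1 as a carbonyl carbon with O8 as its oxygen, then C9, then C4 with the acetal group. The methyl group stays on C1, which makes the product a methyl ketone. The acetal group stays on C4, at the other end of the new alkene from the carbonyl. Its five-membered ring comes through as drawn in the reactant. C4 is an alkene carbon in the product, so the stereocentre is gone, and the alkene is drawn trans.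

As drawn, this reaction is a four-electron ring opening of a 2H-oxete; a card of that class is counted over 54 such reactions that we have computed ourselves, each with a path that joins its two ends; all of them are computed here along the path that forms the new stereogenic double bond in the (E) form, start from a 2H-oxete with two groups, one of them a methyl group, and have 10 to 16 non-hydrogen atoms in all. A barrier counts from the minimum at the reactant end of the path; all energies are electronic, at ωB97M-V/def2-TZVP//B3LYP-D3(BJ)/def2-SVP in the gas phase. From 18.9 kcal/mol to 26.8 kcal/mol run the middle eight tenths of the card's barriers; the median of all is 24.9 kcal/mol. With each member left out in turn, the median of the others misses its barrier by 2.8 kcal/mol on the mean and comes within two kcal/mol for 56% of them. For this reaction the estimate, the median of the other members, is 24.9 kcal/mol. Calculated, the barrier is 28.4 kcal/mol. Among the card's barriers this one lies over the upper end of the span that holds eight of ten. The estimate came out 3.5 kcal/mol too low, a miss larger than the card's mean error of 2.8 kcal/mol. At the saddle point, for O8-C4 eight of ten of the card's reactions have 1.96 Å to 2.07 Å, the card estimates 1.98 Å, and the calculation gives 1.99 Å. Judged by how far the bond changes have come, the transition state is central.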